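In `C=[CH:8][C:6](=O)[O:9][C:7](=O)CN>>C=[CH:8][C:7](=O)CN.O=[C:6]=[O:9]` C7-C8 forms, C6-C8 breaks, C7-O9 breaks, and C6-O9 rises to a double bond. A carbon-carbon bond forms, a carbon-carbon bond breaks, a carbon-oxygen bond breaks and a carbon-oxygen single bond becomes a double bond: this step and the other members of its class, steps that start from one molecule, taken from two public data sets and computed anew, share this pattern of bonds. For the class it counts which bonds change and which of them share an atom, nothing else in the molecule; no member has more than 10 non-hydrogen atoms. The reactant `C=[CH:8][C:6](=O)[O:9][C:7](=O)CN` is a single open-chain molecule, an anhydride: O9 bridges two carbonyl carbons, C6 and C7. C6 carries its own carbonyl oxygen and is bonded to C8, a vinyl carbon that bears one hydrogen and a double bond to a terminal methylene. C7 carries its own carbonyl oxygen and an aminomethyl group, a methylene with a primary amine on it. In the reactant, C7 and C8 stand three bonds apart, through O9 and C6. The new bond joins the vinyl carbon to the carbonyl carbon at the far end of the bridge. At the saddle point the reacting atoms C6, C7, C8 and O9 form a ring of four atoms. Two molecules come out: `C=[CH:8][C:7](=O)CN`, a ketone in which C7 now bears the vinyl group, and `O=[C:6]=[O:9]`, carbon dioxide, in which C6 bears two double-bonded oxygens, O9 being one of them. Geometries from B3LYP-D3(BJ)/def2-SVP; on them electronic energies in the gas phase, barriers from the minimum at the reactant end of the path. This step's barrier reads 51.5 kcal/mol at B3LYP-D3(BJ)/def2-SVP and 57.1 kcal/mol at ωB97M-V/def2-TZVP, a move by +5.6 kcal/mol. The 107 steps of its class computed alike show +3.0 kcal/mol in the median for that change, eight of ten between +0.7 kcal/mol and +5.0 kcal/mol: this step lies over the upper end of that span. What carries over to a next step computed alike is the barrier at B3LYP-D3(BJ)/def2-SVP plus the class's median, with an allowance of 2.3 kcal/mol, as an estimate of the barrier at ωB97M-V/def2-TZVP: eight of ten or more of the counted steps lay inside. For this step the sum of 51.5 kcal/mol and the median is 54.5 kcal/mol; the barrier at ωB97M-V/def2-TZVP is 57.1 kcal/mol, 2.6 kcal/mol away, outside the allowance; without the median the distance is 5.6 kcal/mol. The 107 steps counted include this step.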